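In `Fc1ccc(C[C:6]#[CH:3])cc1.C[B:4](Cl)[Cl:7]>>C[B:4](Cl)/[C:6](Cc1ccc(F)cc1)=[CH:3]\[Cl:7]`, C3 is the alkyne end that carries a hydrogen, and C6 is the alkyne carbon that carries the methylene group leading to the fluorinated benzene ring. B4 carries a methyl group and two chlorine atoms, one of which is Cl7. Partner A is `[CH:3]#[C:6]Cc1ccc(F)cc1`, which bears C3 and C6, and partner B is `C[B:4](Cl)[Cl:7]`, which bears B4 and Cl7. As drawn, from left to right, this step is a haloboration of an alkyne, boron and the halogen adding to one side over four centres. Two bonds form, C6-B4 and C3-Cl7, and B4-Cl7 breaks. C6-C3 is drawn triple on the left and double on the right. Cl7 moves from B4 to C3, and B4 gains a bond to C6. In the product, B4 keeps its methyl group and its other chlorine atom, and C3 keeps its hydrogen.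

How long are the three bonds at the saddle point? Partner B enters with a B4-Cl7 distance of 1.77 Å at the reactant end of the path, and the optimised saddle point has lengths of 1.70 Å for C6-B4 and 2.39 Å for C3-Cl7 and 1.98 Å for B4-Cl7 at the transition state. Bond orders are Wiberg bond orders in the IAO basis and charges are IAO charges, at B3LYP-D3(BJ)/def2-SVP. How far has each bond come? Here, C6-B4 has made 62% of its change in bond order at the transition state, C3-Cl7 has made 27% of its change in bond order and B4-Cl7 has made 37% of its change in bond order. At the transition state, C6-B4 is further along than C3-Cl7, and at the transition state, B4-Cl7 is less advanced than C6-B4. Along the path C3-Cl7 and B4-Cl7 change together. On average the three forming and breaking bonds stand at 42% of their change in bond order at the transition state, and the saddle point is central. Along the whole route, the path runs in one stage.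

Which partner gives up electrons? Partner A has given up 0.28 e of charge at the transition state, and partner B has taken up 0.28 e of charge at the transition state. For the two possible directions of electron flow, the gap from the HOMO of partner B to the LUMO of partner A at B3LYP-D3(BJ)/def2-SVP, 7.8 eV, is larger than the gap from the HOMO of partner A to the LUMO of partner B at B3LYP-D3(BJ)/def2-SVP, 5.6 eV.

How high is the barrier? Energies are given in electronic energy at ωB97M-V/def2-TZVP//B3LYP-D3(BJ)/def2-SVP in the gas phase and a barrier is counted from the separated molecules, unless something else is named. The calculation gives a barrier of 18.8 kcal/mol above the separated molecules, in electronic energy at ωB97M-V/def2-TZVP//B3LYP-D3(BJ)/def2-SVP in the gas phase. What does bending each partner into shape cost, and what does their contact return? The 16.4 kcal/mol of electronic energy to distort partner A, the 28.3 kcal/mol of electronic energy to distort partner B and the electronic interaction energy of -30.0 kcal/mol between them add up to the barrier of 14.7 kcal/mol in electronic energy above the separated molecules at B3LYP-D3(BJ)/def2-SVP in the gas phase. Where does the step end? The two sides are separated by a reaction energy that comes to -15.0 kcal/mol between the separate, relaxed molecules of the two sides, in electronic energy at ωB97M-V/def2-TZVP//B3LYP-D3(BJ)/def2-SVP in the gas phase.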